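The question is how the step `COC(OC)[C:3]1=[CH:4][C@@H:9]([SiH3:7])[CH:2]=[CH:6]1>>COC(OC)[C:3]1=[CH:6][C@H:2]([SiH3:7])[CH:9]=[CH:4]1` runs and how high its barrier stands.

The reactant `COC(OC)[C:3]1=[CH:4][C@@H:9]([SiH3:7])[CH:2]=[CH:6]1` has a five-membered carbon ring. The silyl group, with its silicon Si7, sits on the saturated ring carbon C9, which also bears one hydrogen. C9 is bonded to C2 and C4. The neighbour C2 carries a hydrogen and no other group, and it is joined by a double bond to C6. The dimethoxymethyl group sits on C3, which is bonded to C4 and C6. In the product `COC(OC)[C:3]1=[CH:6][C@H:2]([SiH3:7])[CH:9]=[CH:4]1` the silyl group sits on C2. Si7-C2 forms and Si7-C9 breaks. C9-C4 and C6-C3 each rise to a double bond, while C2-C6 and C3-C4 each drop to a single bond. The step drawn here, read from left to right, is a [1,5]-sigmatropic shift of a silyl group around a cyclopentadiene ring.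

The forecaster reasoned that large, diffuse bonding orbitals would let silicon bridge two adjacent ring carbons. It expected an easy migration and guessed its barrier from that. The reaction should be essentially thermoneutral, and that was expected to place the transition state midway between the two ends. The forecaster pictured Si7-C9 and Si7-C2 changing together in a single synchronous motion through a symmetric bridged structure. It expected one stage along the path, with no intermediate or shoulder.

For the path itself, the level is B3LYP-D3(BJ)/def2-SVP in the gas phase and the energies are given in electronic energy, unless something else is named; a barrier is counted from the minimum at the reactant end of the path. Charges are IAO charges and bond orders are Wiberg bond orders in the IAO basis.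

Where does the transition state lie? The transition state lies at 49% of the stretch of the path in which the bonds change. The blind forecast that the transition state would be central holds: judged by how far the bond changes have come, the transition state is central. The bonds to look at here are Si7-C2 and Si7-C9: at 49% of the stretch of the path in which the bonds change the electronic energy at B3LYP-D3(BJ)/def2-SVP in the gas phase is 13.7 kcal/mol above the minimum at the reactant end of the path, with Si7-C2 at 2.16 Å (bond order 0.43), Si7-C9 at 2.15 Å (0.44).

The climb comes out as a barrier in electronic energy above the minimum at the reactant end of the path at B3LYP-D3(BJ)/def2-SVP in the gas phase that comes to 13.7 kcal/mol. Beside it stands a barrier in electronic energy above the minimum at the reactant end of the path at ωB97M-V/def2-TZVP//B3LYP-D3(BJ)/def2-SVP in the gas phase that comes to 12.2 kcal/mol. The blind forecast of 13.0 kcal/mol for the barrier in electronic energy above the minimum at the reactant end of the path at B3LYP-D3(BJ)/def2-SVP in the gas phase lies 0.7 kcal/mol under the calculated value and counts as a hit.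

At what point of the stretch does each of the two silicon bonds reach its midway mark? Si7-C2 is half changed at 49% of the stretch of the path in which the bonds change, and Si7-C9 is half changed at 50% of that stretch. Now the sequence of the two bond changes. The blind forecast that the two bonds would change together along the path is left without a verdict here. As for the shape of the path, the forecast that the path would run in one stage holds: along the path the bonds change in one stage.

Then look again at Si7-C2 and Si7-C9: at 98% of the stretch of the path in which the bonds change the electronic energy at B3LYP-D3(BJ)/def2-SVP in the gas phase is 1.8 kcal/mol above the minimum at the reactant end of the path, with Si7-C2 at 1.94 Å (bond order 0.78), Si7-C9 at 2.57 Å (0.07). The point at 98% of that stretch is not the path's end: its energy stands 2.7 kcal/mol above the minimum at the product end of the path. The calculation gives a -0.9 kcal/mol reaction energy in electronic energy between the minima at the two ends of the path at B3LYP-D3(BJ)/def2-SVP in the gas phase.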